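What does the transition state of the step below look like, and what does it cost? The reaction as drawn is `CNC(=O)[C@@H](NC(=O)[C@H](CC(C)C)[C@H](C[OH:1])C(=O)NO)C(C)(C)C.Cn1cc[n+:8]([C:5](C)=O)c1.CC(=O)[O-:2]>>CNC(=O)[C@@H](NC(=O)[C@H](CC(C)C)[C@H](C[O:1][C:5](C)=O)C(=O)NO)C(C)(C)C.CC(=O)[OH:2].Cn1cc[n:8]c1`. The change drawn is an acyl transfer from an acyl imidazolium ion to an alcohol, with a carboxylate taking the proton.

Read from the structures, O1-C5 and H1-O2 are the new bonds, while C5-N8 and O1-H1 break. In the substrate, O1 is the oxygen of a hydroxyl group on a methylene carbon, and the neighbouring carbon carries a carbonyl group whose nitrogen bears a hydroxyl group. Elsewhere the substrate carries a tert-butyl group and an isobutyl group, neither on a reacting atom. The ring of the acetyl methylimidazolium has five atoms. N8 belongs to that ring and carries the formal positive charge, and C5, attached to it, is a carbonyl carbon with a methyl group. The acetate carries the formal negative charge, drawn on O2.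

Three questions are open. Where does H1 stand between O1 and O2 in the transition state? How close is O1 to C5 there? And what remains of C5-N8?

Around H1, the optimised transition state has O1-H1 of length 1.20 Å in the transition structure and H1-O2 at 1.21 Å at the saddle point. For reference, the calculation shows an O1-H1 length of 0.99 Å at the path's reactant end and H1-O2 at 0.98 Å at the path's product end. Around C5, the transition state has an O1-C5 length of 1.98 Å at the transition state and C5-N8 at 1.52 Å at the saddle point. Beside these stand O1-C5 at 1.37 Å at the path's product end and C5-N8 at 1.46 Å at the reactant end of the path.

How much bonding do these distances carry? Here the bond orders are of Wiberg's kind, computed with GFN2-xTB. Around C5, the calculation shows a bond order of 0.31 for O1-C5 at the saddle and a bond order of 0.82 for C5-N8. Around H1, the corresponding values are a bond order of 0.41 for O1-H1 and a bond order of 0.42 for H1-O2.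

That leaves the cost of this arrangement. For the energies, counting starts at the path's first minimum, in gas-phase electronic energy; in that minimum the molecules form a single complex. The origin of structures and energies is the neural network potential OrbMol v2. The potential was trained to match ωB97M-V with def2-TZVPD. Electronic energies were corrected by a small network trained on similar steps at the potential's target DFT level. The calculation gives this step a 12.1 kcal/mol barrier. Where does the step finish? On the product side stands a -14.2 kcal/mol reaction energy, between the minima at either end, the products lying together as one complex. Only one starting conformer and arrangement of the partners was followed. Electronic energies hold no zero-point energy, and a hydrogen moves in this step. A hydrogen bond that is not drawn joins a hydrogen on nitrogen that stays on its atom to an oxygen (two bonds from O2) at all three points. The path ends with the imidazole off the carbon, and a shallow adduct in between cannot be ruled out at the reference level.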